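How far along its path does the saddle point lie in this step, `[Cl:7][C:8][Cl:4].CC(C)(c1cccc(C#N)c1)[C:6]#[CH:9]>>CC(C)(c1cccc(C#N)c1)[C:6]1=[CH:9][C@@:8]1([Cl:7])[Cl:4]`, and where does that stand among steps of its kind?

Start with the bonds that have to be made: C8-C9 and C8-C6 are both new, and each joins the carbene carbon to one carbon of the alkyne. C9-C6 drops from a triple bond to a double bond. No bond breaks as drawn, so Cl7 and Cl4 stay on C8 from one side of the arrow to the other.

As drawn, from left to right, this step is an addition of a singlet carbene to an alkyne (a cyclopropene forms).

Now take the molecules one at a time, as they are drawn. The first partner is dichlorocarbene: a single carbon, C8, that carries Cl7 and Cl4 and nothing else. C8 therefore has two bonds in the drawing, and it bears no formal charge. The second partner is a terminal alkyne, with its triple bond between C9 and C6. C9 stands at the end of the chain and bears one hydrogen. C6 bears a saturated carbon that has no hydrogen of its own. That carbon holds two methyl groups and a benzene ring, and the ring carries a cyano group meta to the point of attachment. So the two alkyne carbons differ as drawn: one has a hydrogen on it, the other a carbon substituent. Neither the benzene ring nor the cyano group takes part in any bond that changes in this step.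

Next, count the bonds at each reacting atom on the product side. C8 has four: to Cl7, to Cl4, to C9 and to C6. C9 is bonded to C8 and C6 and keeps its hydrogen. C6 is bonded to C8 and C9 and keeps its substituent, with the two methyl groups and the benzene ring still in place. C8, C9 and C6 make up a three-membered ring in the product, and the double bond between C9 and C6 lies inside that ring. Every atom of both partners ends up in this one neutral product, so two molecules become one.

Energies are electronic, at B3LYP-D3(BJ)/def2-SVP in the gas phase, counted from the complex of the two partners; how far a bond has come means the share made of its change in Wiberg bond order between the path's two ends. 3.1 kcal/mol is the barrier, -67.3 kcal/mol the reaction energy. The saddle point has C8-C9 at 2.61 Å (bond order 0.26) and C8-C6 at 2.15 Å (bond order 0.28). There the two forming bonds have come 25% of their way on the mean; in its class, 45 steps computed alike, the median is 26% and eight of ten lie between 18% and 31%: this step lies inside that span. These steps split at their median reaction energy, -66.8 kcal/mol: the more downhill half has its saddle points at a median of 26%, the other half at 24%: 2 points apart, the more downhill half the further along, but step by step the tie runs the other way (a correlation of +0.56 between reaction energy and progress): in this class the two halves do not part clearly; this step is of the more downhill half. From class to class: of the 87 classes computed alike, the third whose median reaction energies are the most downhill (-107.9 kcal/mol to -31.5 kcal/mol) has its classes' saddle points at a median of 27%, the middle third 39%, the third at the uphill end (-9.5 kcal/mol to +39.7 kcal/mol) 51%; this step's class, at -66.8 kcal/mol, is of the first third; for related steps textbooks know this direction, the more downhill the earlier the saddle point, as the Hammond postulate; inside this step's own class, as said, the halves do not show it. On a next step of this step's class allow for 8 points to either side of the class's median: eight of ten or more of its steps lie within that.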